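`C[C:3](=[CH2:5])[CH2:8][S@@:4](C)=[N:6]C(=O)C1CCC1`

Sulfur S4 of the reactant `C[C:3](=[CH2:5])[CH2:8][S@@:4](C)=[N:6]C(=O)C1CCC1` bears a methyl group, the methylene carbon C8 and the nitrogen N6, and N6 bears a cyclobutanecarbonyl group; the product is `C[C:3]([CH2:5][N:6](C(=O)C1CCC1)[S:4]C)=[CH2:8]`. The step drawn here, read from left to right, is a [2,3] rearrangement of an allyl sulfilimine to an N-allyl sulfenamide. C8 links S4 to C3, and C3 carries a methyl group and a double bond to the terminal methylene carbon C5. S4 is drawn as a stereocentre, and the sulfur-nitrogen bond of the reactant is drawn double. The acyl ring has four carbons. The atoms N6, S4, C8, C3 and C5 form an open chain of five in the reactant. In the product, N6 has three neighbours: the carbonyl carbon, C5 and S4. S4 has two neighbours, the methyl group and N6; the sulfur-nitrogen bond is drawn single and no stereocentre is marked at S4. C5-N6 is the new bond, joining the two ends of that chain, and C8-S4 is lost. C3-C8 rises to a double bond, and C8 is the terminal methylene carbon of the product. C5-C3 drops to a single bond, and C5 is a methylene group between C3 and N6. The energies are electronic, in the gas phase; the geometries come from B3LYP-D3(BJ)/def2-SVP and stay the same at both levels; by reaction energy is meant the difference between the reactant and the product, each at its lowest located minimum. The reaction energy of this step is -23.8 kcal/mol at M06-2X/def2-TZVP, -22.3 kcal/mol at ωB97M-V/def2-TZVP; that is a shift of +1.5 kcal/mol. Within the class, over 70 counted steps, the median shift is +1.2 kcal/mol, with eight of ten between +0.4 kcal/mol and +1.8 kcal/mol; this step, one of those counted, lies inside that span. With a further step of this class in hand, add 1.2 kcal/mol to the value at M06-2X/def2-TZVP, and the result estimates that step's reaction energy at ωB97M-V/def2-TZVP, give or take 0.8 kcal/mol, as far as that span reaches from the median; that margin is on the change of level alone; in this class the margin exceeds half of the median shift (0.8 kcal/mol against 1.2 kcal/mol): eight of ten counted steps shift the same way, by anything from +0.4 kcal/mol to +1.8 kcal/mol, so the rule gives the direction rather than the size. Applied to this step, the rule turns -23.8 kcal/mol into -22.6 kcal/mol (plus 1.2 kcal/mol); at ωB97M-V/def2-TZVP the calculation gives -22.3 kcal/mol, a gap of 0.3 kcal/mol, inside the margin; without the median shift the two values lie 1.5 kcal/mol apart.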